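`F[C:5]([CH:8]=[CH2:6])=[CH2:7].O=C1C=C(Br)C(=O)[CH:1]=[CH:2]1>>O=C1C=C(Br)C(=O)[C@@H:1]2[CH2:6][CH:8]=[C:5](F)[CH2:7][C@H:2]12`

`C[C:5]([CH:8]=[CH2:6])=[CH2:7].O=C1C=C(Br)C(=O)[CH:1]=[CH:2]1>>C[C:5]1=[CH:8][CH2:6][C@@H:1]2C(=O)C(Br)=CC(=O)[C@@H:2]2[CH2:7]1`

As drawn, from left to right, either reaction is a Diels-Alder reaction.

In the fluoro member and the methyl member alike, the dienophile is a bromobenzoquinone: a six-membered ring with two ketone carbonyls and two carbon-carbon double bonds. One of these, C1-C2, has one hydrogen on each carbon, and the other bears the bromine atom. Both dienes also share a four-carbon chain of C7, C5, C8 and C6, with double bonds at C5-C7 and C6-C8. In each reaction two bonds form, C6-C1 and C7-C2, and no bond breaks. C1-C2, C6-C8 and C5-C7 each drop to a single bond, and C8-C5 rises to a double bond. The one group changed stands on C5: the fluoro member has a fluorine atom there, the methyl member a methyl group. C5 is an inner carbon of the diene. It forms no new bond to the dienophile, and it sits next to C7, an atom that does. In the product the group remains on C5, now part of the double bond C8-C5. Each product is a fused bicycle: a new six-membered ring of C1, C6, C8, C5, C7 and C2 shares C1-C2 with the original ring, which keeps both carbonyls and the bromine-bearing double bond.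

No structure is optimised anew for either level: the geometries are those of B3LYP-D3(BJ)/def2-SVP; gaps of 1.0 kcal/mol or less are left uncalled; a barrier means, for both members, the height above the separated molecules; electronic energy and the gas phase hold for every barrier here.

The fluoro member comes to a barrier of 7.4 kcal/mol at B3LYP-D3(BJ)/def2-SVP, the methyl member to one of 4.6 kcal/mol; between the two lies a gap of 2.8 kcal/mol, the methyl member being the lower.

At B3LYP-D3(BJ)/def2-TZVP, the fluoro member has a barrier of 11.3 kcal/mol and the methyl member one of 8.5 kcal/mol: the two lie 2.8 kcal/mol apart, and the methyl member has the lower barrier.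

The barriers move by +3.9 kcal/mol for the fluoro member and by +3.9 kcal/mol for the methyl member between B3LYP-D3(BJ)/def2-SVP and B3LYP-D3(BJ)/def2-TZVP; the gap, the methyl member's barrier less the fluoro member's, stays at -2.8 kcal/mol: no move, to the tenth.

For the 3,505 pairs counted in this class, which 3,749 reactions make up, 4.1 kcal/mol is the median size of a barrier's move and 0.3 kcal/mol that of a gap's; eight of ten gaps move by 0.7 kcal/mol or less; 2,051 of the pairs have a gap that is called at B3LYP-D3(BJ)/def2-SVP: at B3LYP-D3(BJ)/def2-TZVP the order is kept in 1,809 of these, turned round in 2 and too close to call in 240; this pair is among those counted.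

For a further pair of this class, take the gap at B3LYP-D3(BJ)/def2-SVP as the estimate of the gap at B3LYP-D3(BJ)/def2-TZVP, usually to within 0.7 kcal/mol; a single barrier is another matter: its median move, 4.1 kcal/mol, is at least twice the gap's, 0.3 kcal/mol; what is counted is how the change of level carries through a pair, not the error of either level.

For this pair the gap's move is 0.0 kcal/mol: within the 0.7 kcal/mol of eight in ten; the pair's order holds: the methyl member has the lower barrier at B3LYP-D3(BJ)/def2-SVP and at B3LYP-D3(BJ)/def2-TZVP.

How often such an estimate holds was counted on some computed cases of the class; for further cases it may hold less often.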